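The question is how high the barrier of the step `COC(=O)[CH2:7][C:9]1([N+:4](C)(C)[O-:6])CCC1>>COC(=O)[CH:7]=[C:9]1CCC1.C[N:4](C)[OH:6]` stands and from where it is counted.

C7 carries the ester group and H7, and it is bonded to C9. C9 is a carbon of a four-membered ring and also carries N4. N4 bears two methyl groups and O6; N4 has a formal positive charge and O6 a formal negative one. As drawn, the H7-O6 bond forms, the H7-C7 bond breaks, the C9-N4 bond breaks, and C7-C9 rises to a double bond. The products are `COC(=O)C=C1CCC1` and `CN(C)O`. The step drawn here, read from left to right, is a Cope elimination. In the transition state on this path, the ester carbonyl group is s-cis to the forming C7-C9 double bond.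

From these structures the forecaster reasoned that the transfer of H7 would be internal, with the base already held next to it. H7 should be acidic next to the ester group, and the carbonyl should stabilize the charge developing on C7. The forecaster expected the C9-N4 bond to break readily. The forecaster expected these effects to lower the barrier. The forecaster argued that the new oxygen-hydrogen bond would release energy. A neutral product and an alkene conjugated with the ester should add to that, while the double bond on the four-membered ring should cost some energy. The forecaster concluded that the step would run downhill.

For the energies, what follows is electronic energy at ωB97M-V/def2-TZVP on geometries from B3LYP-D3(BJ)/def2-SVP in the gas phase, with each barrier counted from the reactant at its lowest located minimum, wherever nothing else is named. The saddle point comes out with a 13.5 kcal/mol barrier in electronic energy above the reactant at its lowest located minimum at ωB97M-V/def2-TZVP//B3LYP-D3(BJ)/def2-SVP in the gas phase. The blind forecast of 23.0 kcal/mol for the barrier in electronic energy above the reactant at its lowest located minimum at ωB97M-V/def2-TZVP//B3LYP-D3(BJ)/def2-SVP in the gas phase came out 9.5 kcal/mol too high.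

Another starting point lies on the path itself, and from there the same saddle point stands at an 11.4 kcal/mol barrier in electronic energy above the minimum at the reactant end of the path at ωB97M-V/def2-TZVP//B3LYP-D3(BJ)/def2-SVP in the gas phase.

Turning to the level of theory, with the saddle point and the minima on both sides kept as optimised at B3LYP-D3(BJ)/def2-SVP, the barrier in electronic energy above the reactant at its lowest located minimum in the gas phase comes to 10.1 kcal/mol at B3LYP-D3(BJ)/def2-SVP, 10.8 kcal/mol at B3LYP/6-31G(d), 8.2 kcal/mol at PBE0-D3(BJ)/def2-SVP, 12.5 kcal/mol at ωB97X-D/def2-TZVP and 13.5 kcal/mol at ωB97M-V/def2-TZVP. Each of these can be set beside the level of the geometry. Set against B3LYP-D3(BJ)/def2-SVP, B3LYP/6-31G(d)//B3LYP-D3(BJ)/def2-SVP moves the barrier, counted from the reactant at its lowest located minimum, by 0.7 kcal/mol: the two values count as about the same; both barriers are in electronic energy in the gas phase. Next, set against B3LYP-D3(BJ)/def2-SVP, PBE0-D3(BJ)/def2-SVP//B3LYP-D3(BJ)/def2-SVP lowers the barrier, counted from the reactant at its lowest located minimum, by 1.9 kcal/mol; both barriers are in electronic energy in the gas phase. Then, set against B3LYP-D3(BJ)/def2-SVP, ωB97X-D/def2-TZVP//B3LYP-D3(BJ)/def2-SVP raises the barrier, counted from the reactant at its lowest located minimum, by 2.4 kcal/mol; both barriers are in electronic energy in the gas phase.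

Where the step leads comes last. The path ends with a -3.5 kcal/mol reaction energy in electronic energy between the minima at the two ends of the path at ωB97M-V/def2-TZVP//B3LYP-D3(BJ)/def2-SVP in the gas phase. The calculation also has a -8.1 kcal/mol reaction energy in electronic energy between the minima at the two ends of the path at B3LYP-D3(BJ)/def2-SVP in the gas phase. The two sides stand at a 4.7 kcal/mol reaction energy in electronic energy between the separate, relaxed molecules of the two sides at ωB97M-V/def2-TZVP//B3LYP-D3(BJ)/def2-SVP in the gas phase. The blind forecast of -8.0 kcal/mol for the reaction energy in electronic energy between the separate, relaxed molecules of the two sides at ωB97M-V/def2-TZVP//B3LYP-D3(BJ)/def2-SVP in the gas phase came out 12.7 kcal/mol too low.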